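What sits on the reacting atoms as drawn? I start with the diene, `F[C:7]([CH:9]=[CH2:2])=[CH2:4]`. C7 carries a fluorine and is bonded to the methylene end C4 and to C9. C9 is bonded to the other methylene end, C2. Now the alkene, `O=C[C:5](F)=[CH2:6]`. C5 carries a fluorine and a formyl group. C6 is a plain methylene end.

I have two ends on each partner, and two ways to join them. One way joins C2 to C5 and C4 to C6: `F[C:7]([CH:9]=[CH2:2])=[CH2:4].O=C[C:5](F)=[CH2:6]>>O=C[C@@:5]1(F)[CH2:2][CH:9]=[C:7](F)[CH2:4][CH2:6]1`. I call that the para pairing. The other way joins C2 to C6 and C4 to C5: `F[C:7]([CH:9]=[CH2:2])=[CH2:4].O=C[C:5](F)=[CH2:6]>>O=C[C@@:5]1(F)[CH2:4][C:7](F)=[CH:9][CH2:2][CH2:6]1`. I call that the meta pairing. Either way the drawn product has a six-membered ring. C9-C7 rises to a double bond, while C2-C9, C7-C4 and C5-C6 each drop to a single bond. Each pairing also goes by two shape names, endo and exo, with the same bonds. I now have four paths: endo para, exo para, endo meta, exo meta.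

What would one expect from the structures? The forecaster reasoned that the aldehyde group would make the alkene the electron-poor partner and the diene the electron-rich one. The forecaster reasoned that the fluorine on C7 would donate through its lone pairs, and that C4 would become the more nucleophilic diene end. It expected C6 to be the more electrophilic alkene end. The forecaster argued that joining C4 to C6 would be the matched pairing, and that joining C4 to C5 would be mismatched. It thought that both meta paths should lie above both para paths. The forecaster reasoned that the carbonyl carbon of an endo aldehyde group would interact with the developing diene orbital, and that each endo path should lie below its exo partner. The forecaster judged that regiochemistry would outweigh the endo preference. The forecaster expected that the barriers would rise from endo para through exo para and endo meta to exo meta.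

The level is ωB97M-V/def2-TZVP//B3LYP-D3(BJ)/def2-SVP in the gas phase, the energies are given in electronic energy and a barrier is counted from the separated molecules, unless something else is named. Now the four barriers: the blind forecast that the barriers would rise in the order the endo para path, the exo para path, the endo meta path and the exo meta path stays open: the calculation does not settle it: in rising order of the barrier in electronic energy above the separated molecules at ωB97M-V/def2-TZVP//B3LYP-D3(BJ)/def2-SVP in the gas phase: the endo para path, 18.4 kcal/mol, and the endo meta path, 18.6 kcal/mol, and the exo para path, 18.7 kcal/mol, and the exo meta path, 19.0 kcal/mol, about the same.

I look at the two endo paths. The barrier in electronic energy above the separated molecules at ωB97M-V/def2-TZVP//B3LYP-D3(BJ)/def2-SVP in the gas phase of the endo para path and that of the endo meta path lie 0.2 kcal/mol apart, which counts as about the same. The endo para path and the endo meta path lie too close to name a winner. Across the series I note a range of 0.6 kcal/mol between the lowest and the highest value of the barrier in electronic energy above the separated molecules at ωB97M-V/def2-TZVP//B3LYP-D3(BJ)/def2-SVP in the gas phase in the series.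

Next I want the transition states themselves. By bond order is meant the Wiberg bond order in the IAO basis, by charge the IAO charge, at B3LYP-D3(BJ)/def2-SVP. The transition state is early in all four paths. The bond to C6 is C4-C6 on the para side and C2-C6 on the meta side. I take the endo para path: C4-C6 has covered 47% of the way to its product bond order at the transition state of the endo para path, and C2-C5 has covered 19% of the way to its product bond order. Now the exo para path: C4-C6 has covered 47% of the way to its product bond order at the transition state of the exo para path, and C2-C5 has covered 20% of the way to its product bond order. On to the endo meta path: C2-C6 has covered 47% of the way to its product bond order at the transition state of the endo meta path, and C4-C5 has covered 20% of the way to its product bond order. I finish with the exo meta path: C2-C6 has covered 47% of the way to its product bond order at the transition state of the exo meta path, and C4-C5 has covered 21% of the way to its product bond order.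

Now the atoms. C4 joins C6 on the para side and C5 on the meta side. In rising order of the charge on C4 at the transition state: the endo meta path, -0.33 e, and the exo meta path, -0.32 e, about the same; the endo para path, -0.29 e, and the exo para path, -0.29 e, about the same. On the alkene, the endo para path has a charge of 0.21 e on C5 at the transition state of the endo para path and a charge of -0.27 e on C6. The endo meta path shows a charge of 0.24 e on C5 at the transition state of the endo meta path and a charge of -0.28 e on C6.

I take one more look at the barriers. The endo para path has a 10.3 kcal/mol barrier in electronic energy above the separated molecules at B3LYP-D3(BJ)/def2-SVP in the gas phase on the endo para path. The exo para path has an 11.2 kcal/mol barrier in electronic energy above the separated molecules at B3LYP-D3(BJ)/def2-SVP in the gas phase on the exo para path. The endo meta path has a 10.9 kcal/mol barrier in electronic energy above the separated molecules at B3LYP-D3(BJ)/def2-SVP in the gas phase on the endo meta path. The exo meta path has an 11.7 kcal/mol barrier in electronic energy above the separated molecules at B3LYP-D3(BJ)/def2-SVP in the gas phase on the exo meta path.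

I end with the products. In rising order of the reaction energy in electronic energy between the separate, relaxed molecules of the two sides at ωB97M-V/def2-TZVP//B3LYP-D3(BJ)/def2-SVP in the gas phase: the endo para path, -49.5 kcal/mol, and the exo para path, -49.5 kcal/mol, and the endo meta path, -49.3 kcal/mol, and the exo meta path, -49.3 kcal/mol, about the same.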